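Start with what sits on the reacting atoms. In `CO[c:2]1o[cH:8][cH:5][cH:3]1`, C2 carries a methoxy group and the ring oxygen, C8 carries the ring oxygen and a hydrogen, and C3 and C5 are the two ring carbons between them. In `C1CC([CH:4]=[O:6])C1`, the aldehyde carbon C4 bears a cyclobutyl ring and is double-bonded to O6. Here is the whole step as drawn: `CO[c:2]1o[cH:8][cH:5][cH:3]1.C1CC([CH:4]=[O:6])C1>>CO[C@@:2]12O[C@@H:8]([CH:5]=[CH:3]1)[C@H:4](C1CCC1)[O:6]2`.

As drawn, from left to right, this step is a hetero-Diels-Alder reaction of a diene with a heterodienophile.

What has to change? Two bonds form, C8-C4 and C2-O6. C4-O6 drops to a single bond, C8-C5 and C3-C2 each drop to a single bond, and C5-C3 rises to a double bond. The saddle point you are looking at is the exo one, with the reacting atoms in a ring of six.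

What would you expect from these structures alone? The forecaster reasoned that the carbon-oxygen pi bond was strong. It reasoned that the furan ring had to give up its stabilization. The methoxy group on C2 should not be enough to make the climb an easy one. The forecaster expected the product to gain two new sigma bonds. It expected the lost carbonyl pi bond and the lost ring stabilization to offset part of that gain. The reaction should be only moderately downhill.

Now for the energies. Unless something else is named, an energy here is an electronic energy at ωB97M-V/def2-TZVP on geometries from B3LYP-D3(BJ)/def2-SVP in the gas phase and a barrier is counted from the separated molecules. For the climb to the saddle point, the calculation finds a barrier that comes to 15.2 kcal/mol above the separated molecules, in electronic energy at ωB97M-V/def2-TZVP//B3LYP-D3(BJ)/def2-SVP in the gas phase. The blind forecast of 24.0 kcal/mol for the barrier in electronic energy above the separated molecules at ωB97M-V/def2-TZVP//B3LYP-D3(BJ)/def2-SVP in the gas phase lies 8.8 kcal/mol over the calculated value.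

That is the bare electronic energy, so what happens when you bring in the vibrations? Zero-point energy is the vibrational energy that a molecule keeps even at absolute zero. Include it and you have a barrier that comes to 16.8 kcal/mol above the separated molecules, in electronic energy with zero-point energy at ωB97M-V/def2-TZVP//B3LYP-D3(BJ)/def2-SVP in the gas phase. Go on to enthalpy and you reach a barrier that comes to 15.9 kcal/mol above the separated molecules, in enthalpy at ωB97M-V/def2-TZVP//B3LYP-D3(BJ)/def2-SVP in the gas phase. The next kind is free energy, which brings a barrier that comes to 30.6 kcal/mol above the separated molecules, in free energy (harmonic, 1 atm) at ωB97M-V/def2-TZVP//B3LYP-D3(BJ)/def2-SVP in the gas phase. What about the low modes? Treating them by Grimme's scheme yields a barrier that comes to 30.8 kcal/mol above the separated molecules, in free energy (low modes after Grimme, 1 atm) at ωB97M-V/def2-TZVP//B3LYP-D3(BJ)/def2-SVP in the gas phase. Then there is the standard state, and changing it leads to a barrier that comes to 28.7 kcal/mol above the separated molecules, in free energy (harmonic, 1 M) at ωB97M-V/def2-TZVP//B3LYP-D3(BJ)/def2-SVP in the gas phase. With both changes in place, you arrive at a barrier that comes to 28.9 kcal/mol above the separated molecules, in free energy (low modes after Grimme, 1 M) at ωB97M-V/def2-TZVP//B3LYP-D3(BJ)/def2-SVP in the gas phase.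

From where do you count? The two partners also form a complex at the reactant end of the path, and that minimum is a starting point of its own. Take it as your zero and you have a barrier that comes to 18.9 kcal/mol above the complex of the two partners, in electronic energy at ωB97M-V/def2-TZVP//B3LYP-D3(BJ)/def2-SVP in the gas phase. In free energy, the same zero brings a barrier that comes to 23.4 kcal/mol above the complex of the two partners, in free energy (harmonic, 1 M) at ωB97M-V/def2-TZVP//B3LYP-D3(BJ)/def2-SVP in the gas phase.

Where does the step lead? The path ends with a reaction energy that comes to -3.0 kcal/mol between the minima at the two ends of the path, in electronic energy at ωB97M-V/def2-TZVP//B3LYP-D3(BJ)/def2-SVP in the gas phase. The geometry level has a reaction energy that comes to 4.1 kcal/mol between the minima at the two ends of the path, in electronic energy at B3LYP-D3(BJ)/def2-SVP in the gas phase. The two sides show a reaction energy that comes to -6.7 kcal/mol between the separate, relaxed molecules of the two sides, in electronic energy at ωB97M-V/def2-TZVP//B3LYP-D3(BJ)/def2-SVP in the gas phase. The blind forecast of -7.0 kcal/mol for the reaction energy in electronic energy between the separate, relaxed molecules of the two sides at ωB97M-V/def2-TZVP//B3LYP-D3(BJ)/def2-SVP in the gas phase lies 0.3 kcal/mol under the calculated value and counts as a hit.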